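`CC(=O)O[C@H:8]1[CH:4]=[C:9](C)[O:2]1>>CC(=O)O/[CH:8]=[CH:4]/[C:9](C)=[O:2]`

`C[C:9]1=[CH:4][C@@H:8](c2ccncc2)[O:2]1>>C[C:9](/[CH:4]=[CH:8]/c1ccncc1)=[O:2]`

Read from left to right, both reactions drawn here are of one class: each is a four-electron ring opening of a 2H-oxete.

Both reactions share one core and one bond change. Each reactant holds a four-membered ring of one oxygen and three carbons. In the labelled atoms, O2 is bonded to C8 and C9; C9 carries a methyl group and a double bond to C4; C4 bears one hydrogen and is joined to C8, which holds one hydrogen and the varied group. The bond that breaks is O2-C8, and no bond forms between atoms that were apart. As drawn, the ring opens to a chain: C9-C4 drops to a single bond, C4-C8 rises to a double bond, and O2-C9 rises to a double bond, the ketone carbonyl. The one group changed sits on C8, an atom that loses a bond in the reaction. In the acetoxy member it is an acetate ester joined to C8 through its single-bonded oxygen; in the 4-pyridyl member it is a pyridine ring joined to C8 through the carbon opposite the ring nitrogen. The products are open-chain methyl ketones with a trans C4-C8 double bond, each bearing its member's group on C8.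

No structure is optimised anew for either level: the geometries are those of B3LYP-D3(BJ)/def2-SVP; gaps of 1.0 kcal/mol or less are left uncalled; both members' barriers are counted from the reactant at its lowest located minimum; the barriers are given in electronic energy, in the gas phase.

The acetoxy member comes to a barrier of 17.2 kcal/mol at B3LYP-D3(BJ)/def2-SVP, the 4-pyridyl member to one of 19.9 kcal/mol; between the two lies a gap of 2.7 kcal/mol, the acetoxy member being the lower.

The acetoxy member's barrier stands at 20.3 kcal/mol and the 4-pyridyl member's at 23.8 kcal/mol at ωB97M-V/def2-TZVP, a gap of 3.5 kcal/mol with the acetoxy member as the lower.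

The barriers move by +3.1 kcal/mol for the acetoxy member and by +3.9 kcal/mol for the 4-pyridyl member between B3LYP-D3(BJ)/def2-SVP and ωB97M-V/def2-TZVP: the gap (the 4-pyridyl member's barrier less the acetoxy member's) goes from +2.7 kcal/mol to +3.5 kcal/mol and so moves by 0.8 kcal/mol.

Over 368 counted pairs, made of 264 reactions of this class, the median size of a barrier's move is 3.5 kcal/mol, that of a gap's move 0.3 kcal/mol; 1.5 kcal/mol or less is the move of eight gaps in ten; counted over the 296 pairs whose gap is called at B3LYP-D3(BJ)/def2-SVP: the same order at ωB97M-V/def2-TZVP in 279, the other order in none, too close to call in 17; this pair is one of those counted.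

With a further pair of the class in view, take the gap at B3LYP-D3(BJ)/def2-SVP as the estimate of the gap at ωB97M-V/def2-TZVP, usually to within 1.5 kcal/mol; the barriers themselves move at least twice as far: 3.5 kcal/mol in the median against 0.3 kcal/mol; these numbers leave aside how near either level comes to the truth.

With 0.8 kcal/mol, the move of this pair's gap lies within the allowance of 1.5 kcal/mol; the acetoxy member has the lower barrier at B3LYP-D3(BJ)/def2-SVP and at ωB97M-V/def2-TZVP alike: the order holds.

How often such an estimate holds was counted on some computed cases of the class; for further cases it may hold less often.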